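`c1ccc([C:8]2=[CH:3][CH:5]=[CH:6][C@H:1]2[SiH3:2])nc1`

Si2-C8 is the bond to be made and Si2-C1 the bond to be broken in `c1ccc([C:8]2=[CH:3][CH:5]=[CH:6][C@H:1]2[SiH3:2])nc1>>c1ccc([C@@:8]2([SiH3:2])[CH:1]=[CH:6][CH:5]=[CH:3]2)nc1`. As drawn, from left to right, this step is a [1,5]-sigmatropic shift of a silyl group around a cyclopentadiene ring. The reactant, `[SiH3:2][C@@H:1]1[CH:6]=[CH:5][CH:3]=[C:8]1c1ccccn1`, is built on a cyclopentadiene ring of five carbons, C1, C6, C5, C3 and C8, with double bonds drawn at C8-C3 and C5-C6. C1 is the one saturated ring atom; it carries the silyl group, attached through Si2, and one hydrogen, and it is drawn with a defined configuration. C8 is the ring neighbour of C1 and carries a pyridine ring, attached through the pyridine carbon next to nitrogen. The pyridine nitrogen stands two bonds from C8. C3, C5 and C6 each carry one hydrogen, and Si2 carries three hydrogens in both structures. The product, `[SiH3:2][C:8]1(c2ccccn2)[CH:1]=[CH:6][CH:5]=[CH:3]1`, holds the same ring and the same substituents in a different arrangement: C8 is the saturated ring atom and carries both the silyl group and the pyridine ring, and C1 carries one hydrogen, as C3, C5 and C6 do. Reactant and product are isomers: no atom enters or leaves. Si2 parts from C1 and binds to C8, so the silyl group passes between two neighbouring ring atoms and comes to rest on the ring carbon that bears the pyridine ring. Si2-C8 forms and Si2-C1 breaks in the same step. The double bonds of the ring shift with the silyl group: C1-C6 rises to a double bond, C3-C5 rises to a double bond, C8-C3 drops to a single bond and C5-C6 drops to a single bond. In the reactant the diene runs through C8, C3, C5 and C6, with C1 outside it; in the product it runs through C1, C6, C5 and C3, with C8 outside it. No bond of the pyridine ring stands among those that change. Counted from the minimum at the reactant end of the path, the energies are electronic, at B3LYP-D3(BJ)/def2-SVP in the gas phase; how far a bond has come is measured by the share made of its change in Wiberg bond order from end to end of the path. This step's barrier is 17.0 kcal/mol and its reaction energy +5.4 kcal/mol. The saddle point in numbers: Si2-C8 2.16 Å (bond order 0.41) and Si2-C1 2.18 Å (bond order 0.41). At the saddle point the two forming and breaking bonds have come 52% of their way on the mean; its class, 152 steps computed alike, has a median of 51%, with eight of ten from 49% to 54%: this step lies inside that span. Up to a reaction energy of +1.4 kcal/mol, their median, these steps make up the half with the lower reaction energies, with saddle points at a median of 50%; the other half at 52%: in this class the bonds have come less far at the saddle points of the steps with the lower reaction energies; this step is of the half with the higher reaction energies. Three classes computed alike, in the order of their median reaction energies, each with that median and with the median of how far the bonds have come at its saddle points: a 1,3-dipolar cycloaddition of a nitrile imine to an alkyne, 149 steps: -107.9 kcal/mol, 15%; a hetero-Diels-Alder reaction of a diene with a heterodienophile, 614 steps: -15.4 kcal/mol, 43%; this step's class, 152 steps: +1.4 kcal/mol, 51%. Within 3 points of the median of this step's class: there lie eight of ten or more of its steps, and so much a next step of the class has to allow for; less far the lower that next step's reaction energy.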